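`Br[C:1]([CH:5]=[CH2:9])=[CH2:8].c1coc([CH:6]=[S:4])n1`

Take the ring of six atoms in which the bonds change, C1, C5, C9, S4, C6 and C8, and read it off the reaction as drawn: `Br[C:1]([CH:5]=[CH2:9])=[CH2:8].c1coc([CH:6]=[S:4])n1>>Br[C:1]1=[CH:5][CH2:9][S:4][C@@H:6](c2ncco2)[CH2:8]1`. The step drawn here, read from left to right, is a hetero-Diels-Alder reaction of a diene with a thiocarbonyl compound.

What do you have on the left? Two molecules. The diene `[CH2:9]=[CH:5][C:1](=[CH2:8])Br` is a chain of four carbons, with double bonds C8-C1 and C5-C9 joined through the single bond C1-C5. The thiocarbonyl compound `[S:4]=[CH:6]c1ncco1` has a double bond between C6 and the sulfur atom S4. What sits at the reacting atoms? C8 and C9 are the two methylene ends of the diene. Bromine stands on C1, the inner carbon next to C8, and C5 carries a hydrogen. C6 carries a hydrogen and an oxazole ring, attached through the ring carbon between oxygen and nitrogen.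

And on the right? One molecule, `Br[C:1]1=[CH:5][CH2:9][S:4][C@@H:6](c2ncco2)[CH2:8]1`, with the ring closed. Which bonds are new? Two bonds form: C8-C6, between carbons, and C9-S4, between a methylene end and sulfur. What is gone from the left side? C8-C1 drops to a single bond, C5-C9 drops to a single bond, and C6-S4 drops to a single bond. C1-C5 rises to a double bond, and the bromine on C1 now stands on it. C6 is drawn as a stereocentre with one defined configuration.

Both reaction energies are differences between the separate, relaxed molecules of the two sides, product side less reactant side; in this class two molecules become one; energies, geometries and harmonic frequencies alike come from B3LYP-D3(BJ)/def2-SVP, gas phase; 298.15 K, every species an ideal gas at 1 atm; the entropy term means minus the temperature times the entropy of the product side less that of the reactant side, so lost entropy shows as a plus. The electronic reaction energy of this step, -40.7 kcal/mol, becomes -23.1 kcal/mol in free energy: the correction amounts to +17.6 kcal/mol. Two molecules end as one, so free motion has turned into vibration: the entropy term alone comes to +14.2 kcal/mol; what is left of the correction, +3.4 kcal/mol, is zero-point energy and thermal enthalpy. Over all 30,148 computed steps in which two molecules become one, whatever their class, none larger than 28 non-hydrogen atoms, the corrections have their median at +18.1 kcal/mol; +16.0 kcal/mol to +19.8 kcal/mol holds four in five; for a step whose class is not counted, that gives the rule by the count of molecules: electronic reaction energy plus 18.1 kcal/mol, margin 2.1 kcal/mol. That count is mostly of cycloadditions, though, and a whole class of any kind can lie outside its margin, often at about 15 kcal/mol. Taken by itself, this class has 160 counted steps with a median correction of +17.9 kcal/mol, and +16.9 kcal/mol to +18.9 kcal/mol holds four in five; this step lies inside that range. To estimate the reaction energy in free energy of a further step of this class, add 17.9 kcal/mol to its electronic reaction energy and allow a margin of 1.0 kcal/mol (how far that range reaches from its median: at least four in five of the counted steps stay within that margin); a margin here is on the correction alone, not on the reaction energy's own accuracy. For this step the count of molecules alone leads to -22.6 kcal/mol, the calculation to -23.1 kcal/mol: a gap of 0.5 kcal/mol, inside the count's margin of 2.1 kcal/mol. The class's rule, worked likewise: -40.7 kcal/mol plus 17.9 kcal/mol gives -22.8 kcal/mol, and that lies 0.3 kcal/mol from the computed -23.1 kcal/mol, inside the class's margin of 1.0 kcal/mol; here the class's rule comes nearer.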